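An aminooxy group sits on one reacting carbon and an aldehyde group stands next to it in `NO[C:2]([CH:3]=O)=[CH2:6]>>NO[CH:2]1[C:3](=O)[CH2:6]1`. The steps of one class all share one pattern of changing bonds between the same elements; in this step a carbon-carbon bond forms, a carbon-hydrogen bond forms, a carbon-hydrogen bond breaks and a carbon-carbon double bond becomes a single bond; the members are steps that start from one molecule, taken from a public data set and computed anew. In the steps of one class the same bonds change and the same ones share an atom; the members have at most 9 non-hydrogen atoms. The reactant `[CH2:6]=[C:2]([CH:3]=O)ON` is an open-chain unsaturated aldehyde with three carbons in its chain and no ring. C2, the middle carbon of that chain, carries the aminooxy group, bound through its oxygen, and this oxygen links C2 to a nitrogen bearing two hydrogens. C2 has no hydrogen of its own in the reactant. C6 is a terminal methylene carbon with two hydrogens, joined to C2 by the double bond. C3 is the aldehyde carbon, bearing a doubly bonded oxygen and the hydrogen H3. All three carbons of the chain are reacting atoms, as is H3. H3 passes from C3 to C2: C3-H3 breaks and C2-H3 forms. In the same step C3-C6 forms and C2-C6 drops to a single bond. At the saddle point the reacting atoms form a ring of four atoms. The product `NO[CH:2]1[CH2:6][C:3]1=O` is a cyclopropanone, a new ring of three carbons in which C2 now bears the former H3 and the aminooxy group, C3 is a ketone carbon and C6 is a ring methylene. Barriers from the minimum at the reactant end of the path, in electronic energy, in the gas phase, on geometries optimised at B3LYP-D3(BJ)/def2-SVP. This step's barrier is 85.5 kcal/mol at M06-2X/def2-TZVP and 85.8 kcal/mol at ωB97M-V/def2-TZVP: it moves by +0.3 kcal/mol. The class's own record, 53 steps computed alike: a median move of -0.5 kcal/mol, eight of ten from -2.0 kcal/mol to +0.8 kcal/mol: this step lies inside that span. A small median move, -0.5 kcal/mol: the allowance is what to mind; what carries over to a next step computed alike is the barrier at M06-2X/def2-TZVP plus the class's median, with an allowance of 1.5 kcal/mol, as an estimate of the barrier at ωB97M-V/def2-TZVP: the sum lay that near in eight of ten or more of the steps counted. If nothing is added, this step's barrier at M06-2X/def2-TZVP is 0.3 kcal/mol off the one at ωB97M-V/def2-TZVP; once the median is added the distance is 0.8 kcal/mol (the sum: 85.0 kcal/mol): within the allowance; here the barrier at M06-2X/def2-TZVP taken as it is lies nearer than the sum. The 53 steps counted include this step.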